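Two bonds are made and two are broken in `COC[S:5]C.Clc1ccc([C:1](=[O:9])[O:8][OH:6])cc1>>COC[S@@:5](C)=[O:6].Clc1ccc([C:1]([OH:9])=[O:8])cc1`: S5-O6 forms, H6-O9 forms, O6-H6 breaks, and O6-O8 breaks. The step drawn here, read from left to right, is an oxidation of a sulfide or thiophene at sulfur by a peracid.

The sulfide `COC[S:5]C` is open-chain: S5 is two-coordinate and bears a methyl group and a methoxymethyl group, whose methylene carbon stands between S5 and an ether oxygen. No bond at that ether oxygen changes. The peracid `Clc1ccc([C:1](=[O:9])[O:8][OH:6])cc1` holds its reacting atoms in a chain: C1, attached to the aryl ring, carries O9 by a double bond and O8 by a single bond; O8 is joined to O6, and O6 carries H6. The aryl ring bears a chlorine atom para to C1, and no bond of the ring or to the chlorine changes.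

O6 is the atom that passes to sulfur: it parts from O8 and from H6 and ends on S5 as its one partner. H6 passes to O9, the carbonyl oxygen of the peracid, and not to O8, the oxygen joined to O6. At C1 the two carbon-oxygen bonds exchange their orders: O8-C1 rises to a double bond, and C1-O9 drops to a single bond. What is new on the right is a sulfoxide, `COC[S@@:5](C)=[O:6]`, with O6 on S5 beside the methyl and methoxymethyl groups and S5 drawn as a stereocentre, and a carboxylic acid, `Clc1ccc([C:1]([OH:9])=[O:8])cc1`, with the former H6 on O9.

Geometries from B3LYP-D3(BJ)/def2-SVP; on them electronic energies in the gas phase, barriers from the separated molecules. This step's barrier reads 4.1 kcal/mol at B3LYP-D3(BJ)/def2-SVP and 5.5 kcal/mol at B3LYP-D3(BJ)/def2-TZVP, a move by +1.4 kcal/mol. In its class, 56 steps computed alike, the same change comes to +0.6 kcal/mol in the median and to between -0.8 kcal/mol and +2.1 kcal/mol in eight of ten: this step lies inside that span. A next step of this class computed alike: its barrier at B3LYP-D3(BJ)/def2-SVP plus the class's median, give or take 1.5 kcal/mol, is what to expect at B3LYP-D3(BJ)/def2-TZVP: it held in eight of ten or more of these steps. On this step itself 4.1 kcal/mol with the median added gives 4.7 kcal/mol, 0.8 kcal/mol from the 5.5 kcal/mol at B3LYP-D3(BJ)/def2-TZVP: within that allowance.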